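Begin with the drawings. The diazo compound `CC[C:6](C(=O)OC)=[N+:8]=[N-:4]` carries an ethyl group and an ester group on C6, and N4 is its terminal nitrogen. The alkyne `COC(=O)C[C:7]#[CH:1]` has a hydrogen on C1 and a (methoxycarbonyl)methyl group on C7. In the second member, the alkyne `C1COC([C:7]#[CH:1])O1` has a 1,3-dioxolan-2-yl group on C7 in that place. The first reaction as drawn is `CC[C:6](C(=O)OC)=[N+:8]=[N-:4].COC(=O)C[C:7]#[CH:1]>>CC[C@@:6]1(C(=O)OC)[N:8]=[N:4][CH:1]=[C:7]1CC(=O)OC`. Two bonds form, C6-C7 and N4-C1. The group that changes therefore sits directly on an atom that gains a bond. What can be said about its effect before any energy is known?

The forecaster reasoned that two oxygens on the carbon attached to C7 would pull inductively on the alkyne and help the attack by C6. It expected that branched ring carbon to be pressed against the substituted C6, while the flexible methylene of the other member could swing its ester away. The forecaster concluded that this penalty would outweigh the electronic help, so the (methoxycarbonyl)methyl member should have the slightly easier addition. It expected the difference to be small because both effects should be weak and partly cancel.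

For all that comes next, the setting, unless another is named: electronic energy, ωB97M-V/def2-TZVP//B3LYP-D3(BJ)/def2-SVP, the gas phase, with a barrier measured from the complex of the two partners. Taking the direction first, the blind forecast that the (methoxycarbonyl)methyl member would have the lower barrier does not hold: the barrier in electronic energy above the complex of the two partners at ωB97M-V/def2-TZVP//B3LYP-D3(BJ)/def2-SVP in the gas phase for the (methoxycarbonyl)methyl member, 23.3 kcal/mol, is higher than that for the 1,3-dioxolan-2-yl member, 21.1 kcal/mol. The blind forecast of 1.2 kcal/mol for the gap by which the (methoxycarbonyl)methyl member would lie below the other, both barriers taken in electronic energy above the complex of the two partners at ωB97M-V/def2-TZVP//B3LYP-D3(BJ)/def2-SVP in the gas phase, came out 3.4 kcal/mol too large. From one member to the other, the barrier in electronic energy above the complex of the two partners at ωB97M-V/def2-TZVP//B3LYP-D3(BJ)/def2-SVP in the gas phase of the 1,3-dioxolan-2-yl member lies 2.2 kcal/mol below that of the (methoxycarbonyl)methyl member.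

What, then, has to be known about the two transition states? By bond order is meant the Wiberg bond order in the IAO basis, by charge the IAO charge, at B3LYP-D3(BJ)/def2-SVP. The first question concerns the bond that reaches C7: how far has C6-C7 come, set beside N4-C1? N4-C1 and C6-C7 are about equally far along at the transition state of the (methoxycarbonyl)methyl member, and C6-C7 and N4-C1 are about equally far along at the transition state of the 1,3-dioxolan-2-yl member. Where on the path do these saddle points stand? The transition state is early in both members. A sceptic still needs to check the mean progress of the forming bonds and the charges on the other reacting atoms. The two members are about the same in the mean share of their change in bond order that the two forming bonds have made, the charge on C6, the charge on N4, the charge on C1 and the synchronicity, all at the transition state.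

Now C7 itself, the atom that carries the changed group: the charge on C7 at the transition state of the (methoxycarbonyl)methyl member, -0.05 e, is more positive than that at the transition state of the 1,3-dioxolan-2-yl member, -0.10 e. Where does each path end? The reaction energy in electronic energy between the minima at the two ends of the path at ωB97M-V/def2-TZVP//B3LYP-D3(BJ)/def2-SVP in the gas phase for the 1,3-dioxolan-2-yl member, -45.8 kcal/mol, is lower than that for the (methoxycarbonyl)methyl member, -43.8 kcal/mol.

One more check remains: what do the barriers look like with the method used for the geometries? The calculation has a barrier for the (methoxycarbonyl)methyl member of 21.1 kcal/mol in electronic energy above the complex of the two partners at B3LYP-D3(BJ)/def2-SVP in the gas phase. Beside it stands a barrier for the 1,3-dioxolan-2-yl member of 19.2 kcal/mol in electronic energy above the complex of the two partners at B3LYP-D3(BJ)/def2-SVP in the gas phase.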